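The bonds to make in `N#Cc1ccc([N:4]=[N+:1]=[N-:3])cc1.COC(=O)C[C:2]#[CH:5]>>COC(=O)C[c:2]1[n:4](-c2ccc(C#N)cc2)[n:1][n:3][cH:5]1` are N4-C2 and N3-C5. No bond is drawn as breaking. I read the two partners. In the azide `N#Cc1ccc([N:4]=[N+:1]=[N-:3])cc1`, N4 carries the benzene ring with the cyano group. N1 is the central nitrogen, with the formal plus charge. N3 is the terminal nitrogen, with the formal minus charge. In the alkyne `[CH:5]#[C:2]CC(=O)OC`, C5 is the end with the hydrogen. C2 carries the methylene group that leads to the ester group. So N4 goes onto C2, and N3 goes onto C5. The product `COC(=O)Cc1cnnn1-c1ccc(C#N)cc1` has a five-membered ring of three nitrogens and two carbons.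

As drawn, from left to right, this step is a 1,3-dipolar cycloaddition of an azide to an alkyne.

I take the saddle point and the minima on both sides as optimised at B3LYP-D3(BJ)/def2-SVP. Three questions are open. How high is the saddle point at the level of the geometry? What does each other level give on those geometries? How far is each of those numbers from the geometry's own?

Unless something else is named, an energy here is an electronic energy at B3LYP-D3(BJ)/def2-SVP in the gas phase and a barrier is counted from the separated molecules. I start with the geometry's own level, which has a 10.0 kcal/mol barrier in electronic energy above the separated molecules at B3LYP-D3(BJ)/def2-SVP in the gas phase. Now the single points. My opening one yields an 18.6 kcal/mol barrier in electronic energy above the separated molecules at B3LYP/6-31G(d)//B3LYP-D3(BJ)/def2-SVP in the gas phase. Next I return to the basis set of the geometry and take away the dispersion term. That leaves a 20.5 kcal/mol barrier in electronic energy above the separated molecules at B3LYP/def2-SVP//B3LYP-D3(BJ)/def2-SVP in the gas phase. Now the dispersion term comes back, with a new basis set. I write down a 14.3 kcal/mol barrier in electronic energy above the separated molecules at B3LYP-D3(BJ)/def2-TZVP//B3LYP-D3(BJ)/def2-SVP in the gas phase. One more functional remains, on that same basis set. It gives a 14.2 kcal/mol barrier in electronic energy above the separated molecules at PBE0-D3(BJ)/def2-TZVP//B3LYP-D3(BJ)/def2-SVP in the gas phase.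

Now the other end of the step, the product set against the two reactants. I begin with a reaction energy of -72.6 kcal/mol in electronic energy between the separate, relaxed molecules of the two sides at B3LYP-D3(BJ)/def2-SVP in the gas phase. The opening single point yields a reaction energy of -67.2 kcal/mol in electronic energy between the separate, relaxed molecules of the two sides at B3LYP/6-31G(d)//B3LYP-D3(BJ)/def2-SVP in the gas phase. Next I note a reaction energy of -64.8 kcal/mol in electronic energy between the separate, relaxed molecules of the two sides at B3LYP/def2-SVP//B3LYP-D3(BJ)/def2-SVP in the gas phase. Then comes a reaction energy of -64.6 kcal/mol in electronic energy between the separate, relaxed molecules of the two sides at B3LYP-D3(BJ)/def2-TZVP//B3LYP-D3(BJ)/def2-SVP in the gas phase. I end this row with a reaction energy of -75.0 kcal/mol in electronic energy between the separate, relaxed molecules of the two sides at PBE0-D3(BJ)/def2-TZVP//B3LYP-D3(BJ)/def2-SVP in the gas phase.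

Now the shifts, in the same order. For my opening single point, set against B3LYP-D3(BJ)/def2-SVP, B3LYP/6-31G(d)//B3LYP-D3(BJ)/def2-SVP raises the barrier, counted from the separated molecules, by 8.6 kcal/mol; both barriers are in electronic energy in the gas phase. The dispersion term has a number of its own: at B3LYP-D3(BJ)/def2-SVP, in electronic energy, the D3(BJ) dispersion term lowers the barrier, counted from the separated molecules, by 10.5 kcal/mol. Then the new basis set: set against B3LYP-D3(BJ)/def2-SVP, B3LYP-D3(BJ)/def2-TZVP//B3LYP-D3(BJ)/def2-SVP raises the barrier, counted from the separated molecules, by 4.3 kcal/mol; both barriers are in electronic energy in the gas phase. And for the final level, set against B3LYP-D3(BJ)/def2-SVP, PBE0-D3(BJ)/def2-TZVP//B3LYP-D3(BJ)/def2-SVP raises the barrier, counted from the separated molecules, by 4.2 kcal/mol; both barriers are in electronic energy in the gas phase.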